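`O=c1o[cH:9][cH:1][cH:3][c:5]1F.[CH:4]#[CH:6]>>O=C1O[C@H:9]2[CH:1]=[CH:3][C@:5]1(F)[CH:4]=[CH:6]2`

`O=c1o[cH:9][cH:1][cH:3][c:5]1F.Br[C:4]#[CH:6]>>O=C1O[C@H:9]2[CH:1]=[CH:3][C@:5]1(F)[C:4](Br)=[CH:6]2`

The two reactions drawn here belong to one class: read from left to right, each is a Diels-Alder reaction of a 2-pyrone with an alkyne.

The single change between the two structures is the group on C4 of the alkyne: a hydrogen atom in the hydrogen member, a bromine atom in the bromo member. The alkyne is therefore ethyne in the hydrogen member and bromoethyne in the bromo member. Both members share the same pyrone, a six-membered ring that contains one oxygen atom and a carbonyl carbon. The ring oxygen is bonded to C9 and to the carbonyl carbon, and the carbonyl carbon is bonded to C5, which bears a fluorine atom. The diene carbons run C9, C1, C3, C5. In both reactions two bonds form, C5-C4 and C9-C6, and no bond breaks. C3-C1 rises to a double bond, C5-C3 and C1-C9 drop to single bonds, and C4-C6 drops from a triple to a double bond. The changed group therefore sits directly on a reacting atom, C4, the alkyne carbon that bonds to C5. Each product is a bridged bicyclic lactone with C9 and C5 as bridgeheads. Three two-atom bridges link them: the ring oxygen with the carbonyl carbon, C1 with C3, and C4 with C6.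

Gaps of 1.0 kcal/mol or less are left uncalled; the energies at both levels rest on the geometries optimised at B3LYP-D3(BJ)/def2-SVP; the kind of energy and the medium stay the same throughout: electronic energy, in the gas phase; for either member a barrier is the height above the separated molecules. The barriers at B3LYP/def2-SVP are 24.1 kcal/mol for the hydrogen member and 25.4 kcal/mol for the bromo member; the hydrogen member's is the lower by 1.3 kcal/mol. At B3LYP-D3(BJ)/def2-SVP, the hydrogen member has a barrier of 17.4 kcal/mol and the bromo member one of 16.9 kcal/mol: the two lie 0.5 kcal/mol apart, too close to call. Set against B3LYP/def2-SVP, B3LYP-D3(BJ)/def2-SVP moves the hydrogen member's barrier by -6.7 kcal/mol and the bromo member's by -8.5 kcal/mol: the gap (the bromo member's barrier less the hydrogen member's) goes from +1.3 kcal/mol to -0.5 kcal/mol and so moves by 1.8 kcal/mol. Taking the counted pairs of the class together, 533 pairs of 315 reactions, a barrier's move has a median size of 9.3 kcal/mol, a gap's move one of 0.9 kcal/mol, and eight of ten gaps move by no more than 2.0 kcal/mol; the order that is called at B3LYP/def2-SVP, in 329 pairs, stands at B3LYP-D3(BJ)/def2-SVP in 238, is turned round in 6 and is too close to call in 85; this pair is one of those counted. Turning to a further pair of the class, the gap at B3LYP/def2-SVP stands for the gap at B3LYP-D3(BJ)/def2-SVP, give or take 2.0 kcal/mol in eight cases of ten; a barrier by itself moves by 9.3 kcal/mol in the median, at least twice as far as a gap (0.9 kcal/mol); what is counted is what the change of level does to a pair's gap, not the error of either level. Here the gap moves by 1.8 kcal/mol, which is within the allowance of 2.0 kcal/mol; the hydrogen member has the lower barrier at B3LYP/def2-SVP; at B3LYP-D3(BJ)/def2-SVP the two are too close to call.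

How often such an estimate holds was counted on some computed cases of the class; for further cases it may hold less often.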